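Which bonds have to be made and broken, and between which labelled atoms, in `CCC[C:5]#[N+:8][CH-:1][C:4](C)=[CH2:2]>>CCC[C:5]1=[N:8][CH:1]=[C:4](C)[CH2:2]1`? The step drawn here, read from left to right, is a 1,5-electrocyclisation of a C-vinyl nitrile ylide. The bond to be made is C5-C2, and no pair of atoms bonded in the reactant is parted in the product. The reactant is an open chain with a formal positive charge on N8 and a formal negative charge on C1. N8 is triply bonded to C5 and singly bonded to C1, and C1 is singly bonded to C4, which is doubly bonded to the terminal methylene carbon C2. The product is a neutral five-membered ring of C5, N8, C1, C4 and C2. In it, C1-C4 rises to a double bond, C4-C2 drops to a single bond, and C5-N8 is a double bond where the reactant has a triple bond. C5 bears a propyl chain, C4 a methyl group, C1 one hydrogen and C2 two hydrogens. Electronic energies in the gas phase are used throughout; by reaction energy is meant the difference between the reactant and the product, each at its lowest located minimum; the geometries come from B3LYP-D3(BJ)/def2-SVP and stay the same at both levels. This step's reaction energy reads -40.4 kcal/mol at B3LYP-D3(BJ)/def2-SVP and -48.9 kcal/mol at ωB97M-V/def2-TZVP: the reaction energy shifts by -8.5 kcal/mol. For this class (145 counted steps), the same change of level shifts the reaction energy by -8.9 kcal/mol in the median, by -9.8 kcal/mol to -7.4 kcal/mol in eight of ten; this step is among those counted and lies inside that span. On a further step of the class, the estimate of the reaction energy at ωB97M-V/def2-TZVP is the value at B3LYP-D3(BJ)/def2-SVP less 8.9 kcal/mol, usually to within 1.5 kcal/mol (how far that span reaches from its median); such a margin covers the move from one level to the other and says nothing of the error left at the second. For this step the rule yields -40.4 kcal/mol less 8.9 kcal/mol, that is -49.3 kcal/mol; at ωB97M-V/def2-TZVP the calculation gives -48.9 kcal/mol; the difference, 0.4 kcal/mol, is inside the margin; if the 8.9 kcal/mol is left out, the gap comes to 8.5 kcal/mol.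

How often such an estimate holds was counted on some computed cases of the class; for further cases it may hold less often.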